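In `N(/OCc1ccccc1)=c1/c2nc[nH]c2[n:9]c[nH]1.[CH3:7][Br:8]>>c1cc(ccc1)CO/N=c1\c2nc[nH]c2[n+:9](c[nH]1)[CH3:7].[Br-:8]` two bonds change: N9-C7 forms and C7-Br8 breaks. As drawn, the step is a displacement of halide from an alkyl halide by a pyridine-type nitrogen. In the reactants N9 is a ring nitrogen without a substituent, and the bromomethane carries C7 bound to Br8; in the products N9 bears C7 as a methyl group and a positive formal charge, and Br8 stands alone as bromide.

One saddle point lies between these two sides, yet its barrier can be quoted as several numbers, all correct. What has to be known before one of them means anything? Which kind of energy is meant, and from which zero is it counted? How far apart do the numbers lie?

The convention comes first: the measure is gas-phase electronic energy, from the separated molecules, except where stated. Both energies and geometries were taken from a neural network potential named OrbMol v2. The step as drawn has a barrier that comes to 33.4 kcal/mol in electronic energy above the separated molecules. The barrier is that of a single initial conformer.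

What becomes of that count once the vibrations enter? The kind of energy on hand for that is free energy, with low modes after Grimme. This treatment places each vibration between an oscillator and a free rotor, and the softer the vibration, the closer to the rotor. In free energy the step has a barrier that comes to 45.1 kcal/mol in free energy (low modes after Grimme, at 298 K and 1 atm) above the isolated molecules. The barrier counted from the isolated molecules rises by 11.7 kcal/mol as free energy is used instead of electronic energy.

Now the zero. Two partners can be counted apart from each other, or from the minimum that they form together. Back in electronic energy, the second zero gives a barrier that comes to 39.1 kcal/mol in electronic energy above the complex of the two partners. Counting from the complex of the two partners instead of the separated molecules adds 5.7 kcal/mol to the electronic barrier. In free energy, that same zero gives a barrier that comes to 40.1 kcal/mol in free energy above the complex of the two partners. The potential mimics ωB97M-V/def2-TZVPD.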